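What happens to the bonds of this oxygen-bridged bicycle as it loses acetylene, and how high is the barrier?

Look at which groups sit on the reacting atoms in the drawing: `Brc1ccc([C:6]2=[CH:2][C@@H:7]3O[C@H:9]2[CH:5]=[CH:3]3)cc1>>Brc1ccc(-[c:6]2[cH:2][cH:7]o[cH:9]2)cc1.[CH:3]#[CH:5]`. As drawn, from left to right, this step is a retro-Diels-Alder loss of an alkyne from a 7-oxanorbornadiene to a furan.

C6 carries the para-bromophenyl group, the one substituent on the bicyclic skeleton, and C2, C7, C9, C5 and C3 each bear one hydrogen. C7 and C9 are the two bridgeheads, and a single oxygen atom bridges them. Two further bridges of two carbons each link the bridgeheads. On one side stand C2 and C6, joined by a double bond, with C2 bound to C7 and C6 bound to C9. On the other side stand C3 and C5, also joined by a double bond, with C3 bound to C7 and C5 bound to C9. As drawn, the oxygen bridge and either carbon bridge make a five-membered ring, and the two carbon bridges make a six-membered ring.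

Two bonds break: C7-C3 and C9-C5, the single bonds that tie the unsubstituted bridge to the bridgeheads. The oxygen stays bound to C7 and to C9. C7-C2 rises to a double bond, and so does C6-C9, while C2-C6 drops to a single bond. C5-C3 rises to a triple bond. What is new is the furan, with C7 and C9 as its two carbons on oxygen, each still bearing its hydrogen, and the para-bromophenyl group on C6. The second product is acetylene, with one hydrogen on C3 and one on C5.

On geometries from B3LYP-D3(BJ)/def2-SVP throughout: electronic energies in the gas phase, with barriers from the reactant at its lowest located minimum. Between B3LYP-D3(BJ)/def2-SVP and B3LYP-D3(BJ)/def2-TZVP this step's barrier moves by -1.7 kcal/mol: from 37.0 kcal/mol to 35.3 kcal/mol. That move has a median of -1.6 kcal/mol in its class (153 steps computed alike) and runs from -2.4 kcal/mol to -1.2 kcal/mol in eight of ten: this step lies inside that span. A next step of this class computed alike: its barrier at B3LYP-D3(BJ)/def2-SVP plus the class's median, give or take 0.8 kcal/mol, is what to expect at B3LYP-D3(BJ)/def2-TZVP: it held in eight of ten or more of these steps. Tried on this step: 35.4 kcal/mol expected, 35.3 kcal/mol found at B3LYP-D3(BJ)/def2-TZVP: off by 0.1 kcal/mol, inside the allowance.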